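The bonds that form and break are the first thing to read from the step, a cobalt hydride holding an alkene that turns into a cobalt alkyl: `[CoH:1]<-1(<-[C-]#[O+])(<-[P:2](C)(C)C)(<-[C-:5]#[O+])<-[CH:4](c2c(CN[C@H]3[C@@H]([C@H]4C(C)([C@@H](C3)C4)C)C)scc2)=[CH2:6]1>>[Co:1](<-[P:2](C)(C)C)(<-[C-]#[O+])(<-[C-:5]#[O+])[CH2:6][CH2:4]c1ccsc1CN[C@H]1[C@H](C)[C@H]2C([C@H](C2)C1)(C)C`. C4-H1 forms, and Co1-H1 and Co1-C4 pass into an agostic contact. In kind, the step is an insertion of an alkene into a cobalt-hydrogen bond that gives the linear alkyl. In the starting complex Co1 carries trimethylphosphine and two carbon monoxide ligands, and it also holds H1 and the alkene C4-C6, whose carbon C4 bears a thiophene ring with a bicyclic amine side chain. Both energies and geometries were produced by OrbMol v2 (a neural network potential); OrbMol v2 approximates ωB97M-V/def2-TZVPD, and a small network taught at that level on like steps corrected both geometries and energies. At the start the alkene is already lined up with the bond from Co1 to H1.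

The forecaster had the structures, the type of step, the method and a remark on the start, but no number. The forecaster reasoned that little reorganisation remained apart from bending H1 over to C4, and it judged the phosphine a strong donor that made the hydride electron-rich and labile. It also judged that the carbonyls kept the metal fairly electron-poor and held the alkene only moderately, which favoured a low barrier. Against this, it weighed the delivery of H1 to the substituted carbon C4, which it reasoned would cost some conjugation between the thiophene ring and the alkene and add mild crowding, while the metal kept the unhindered terminal C6. It expected the saddle point to lead towards an electron-poor alkyl, probably stabilised by an agostic contact from the new C4-H1 bond, and it therefore judged the step roughly thermoneutral or mildly uphill. It pictured a tight saddle point, slightly early to central, and it considered the amine side chain too remote from the metal to matter much. It expected Co1-H1 to be only modestly stretched, as the metal kept contact with hydrogen throughout, and C4-H1 to remain long.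

The zero is the starting minimum, with gas-phase electronic energy. The calculation found a saddle point 3.4 kcal/mol above the start. One starting conformer underlies the barrier. The guess for the barrier, 11.0 kcal/mol, lay 7.6 kcal/mol too high. End minus start is 0.7 kcal/mol, too little to call one the lower.

The lengths at the reacting centre follow. C4-H1 passes from 1.60 Å in the transition state to 1.23 Å after the step, and the forecast of 1.72 Å for C4-H1 at the transition state ended up 0.12 Å too long. Co1-H1 goes from 1.48 Å through 1.50 Å at the transition state to 1.63 Å, and the guess for Co1-H1 in the transition state, 1.54 Å, proved 0.04 Å too long. Co1-C4 moves from 2.21 Å through 2.14 Å at the saddle to 2.15 Å, and at the saddle point Co1-C6 is 2.06 Å, after the step 1.96 Å. The former alkene and the other ligands on the metal run alongside these. C4-C6 moves from 1.37 Å before the step to 1.41 Å at the saddle and to 1.48 Å after the step. Co1-C5 moves from 1.76 Å through 1.78 Å at the saddle to 1.81 Å, and before the step Co1-P2 is 2.18 Å, at the saddle point 2.15 Å, after the step 2.13 Å.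

The end of the step is a cobalt alkyl in which C6 stays bonded to Co1. At the end H1 and C4 are held by Co1 in an agostic contact, which the drawing omits. At the start P2 stands opposite H1 on Co1, and at the end it still stands opposite H1. The complex was treated as a singlet at all three points. Zero-point energy is missing from the electronic energies, and a hydrogen moves in this step. In one direction, forward or back, the barrier lies near the error of the method. Forms with the ligands rearranged were not computed, and no other reactive group of the molecule was examined. The drawing fixed which carbon ends on cobalt, and the calculation did not choose it.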